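How much energy does it take to open this small ring, and where does the step land? Here is the step as drawn: `Fc1ccccc1[C@@H:1]1[CH:9]=[C:4](C(F)(F)F)[O:5]1>>Fc1ccccc1/[CH:1]=[CH:9]/[C:4](C(F)(F)F)=[O:5]`. The step drawn here, read from left to right, is a four-electron ring opening of a 2H-oxete.

I start on the left. C1, C9, C4 and O5 form a four-membered ring. C1 carries a hydrogen and an aryl ring with fluorine ortho to the point of attachment. C9 carries a hydrogen and is bonded to C1 and C4. C4 carries the trifluoromethyl group and is double-bonded to C9. O5 links C4 back to C1.

Now the right side. The ring is gone, and a chain runs from the aryl ring through C1, C9 and C4 to O5. O5-C1 breaks. That is the one bond lost, and no new pair of atoms gets joined. C4-C9 drops to a single bond. C9-C1 rises to a double bond. O5-C4 rises to a double bond. The aryl ring stays on C1 and the trifluoromethyl group stays on C4. Both groups sit right on reacting atoms.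

That leaves me with questions. How long is O5-C1 at the saddle point? How far has it come? What have the bonds around it done by then? Where on the path does the saddle point lie? Does charge shift between O5 and C1?

I begin with O5-C1 measuring 1.47 Å at the reactant end of the path. The path then reaches O5-C1 measuring 1.98 Å at the transition state.

Next I need bond orders. Bond orders are Wiberg bond orders in the IAO basis and charges are IAO charges, at B3LYP-D3(BJ)/def2-SVP. The breaking bond has an O5-C1 bond order of 0.49 at the transition state. O5-C1 has made 50% of its change in bond order. The bonds bound for double-bond character show an O5-C4 bond order of 1.32 and a C9-C1 bond order of 1.15. The old double bond shows a C4-C9 bond order of 1.55. I can now place the saddle point. The transition state is central.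

On to the charges. I find -0.37 e on O5 at the reactant end of the path, then -0.43 e on O5 at the transition state. The other end of the bond has 0.12 e on C1 at the reactant end of the path, then 0.08 e on C1 at the transition state.

Now the height. The setting, unless another is named: electronic energy with zero-point energy, ωB97M-V/def2-TZVP//B3LYP-D3(BJ)/def2-SVP, the gas phase, with a barrier measured from the minimum at the reactant end of the path. The calculation gives a barrier that comes to 18.6 kcal/mol above the minimum at the reactant end of the path, in electronic energy with zero-point energy at ωB97M-V/def2-TZVP//B3LYP-D3(BJ)/def2-SVP in the gas phase.

Does a surrounding medium matter? The barrier, counted from the reactant at its lowest located minimum, falls by 2.6 kcal/mol on the way from the gas phase into the SMD (solvation model based on density) continuum model of acetonitrile, at B3LYP-D3(BJ)/def2-SVP, in electronic energy. For the second medium, the barrier, counted from the reactant at its lowest located minimum, falls by 1.4 kcal/mol on the way from the gas phase into the SMD (solvation model based on density) continuum model of toluene, at B3LYP-D3(BJ)/def2-SVP, in electronic energy.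

Where does the step land? The open chain comes out with a reaction energy of -27.0 kcal/mol between the minima at the two ends of the path, in electronic energy with zero-point energy at ωB97M-V/def2-TZVP//B3LYP-D3(BJ)/def2-SVP in the gas phase.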